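Start with the groups around the reacting atoms in this reaction: `CO/C=C(C(=O)OC)/[CH:9]=[CH:6]\[CH:5]=[CH:7]/[CH3:1]>>CO/C=C(\C(=O)OC)[CH2:9]/[CH:6]=[CH:5]\[CH:7]=[CH2:1]`. On the left, C1 is a methyl carbon at one end of the chain, and H1 is one of its hydrogens. C7, its neighbour, is an alkene carbon. At the other end stands C9, also an alkene carbon. Its neighbour carries the ester group and a double bond to a carbon with a methoxy group. Now compare the two sides. H1-C1 breaks and H1-C9 forms. C1-C7 rises to a double bond, and so does C5-C6, while C7-C5 and C6-C9 each drop to a single bond. As drawn, from left to right, this step is a [1,5]-sigmatropic hydrogen shift.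

How high is the barrier? And what happens to that number when you change the kind of energy, the level or the medium? You need a convention before any value: barriers are counted from the reactant at its lowest located minimum; unless something else is named they are given in electronic energy, in the gas phase, at ωB97M-V/def2-TZVP//B3LYP-D3(BJ)/def2-SVP. On that footing, the calculation places the saddle point at a 38.6 kcal/mol barrier in electronic energy above the reactant at its lowest located minimum at ωB97M-V/def2-TZVP//B3LYP-D3(BJ)/def2-SVP in the gas phase.

Now walk through the kinds of energy. Next comes a 35.9 kcal/mol barrier in electronic energy with zero-point energy above the reactant at its lowest located minimum at ωB97M-V/def2-TZVP//B3LYP-D3(BJ)/def2-SVP in the gas phase. Then you reach a 35.0 kcal/mol barrier in enthalpy above the reactant at its lowest located minimum at ωB97M-V/def2-TZVP//B3LYP-D3(BJ)/def2-SVP in the gas phase. The free energy of activation is the free-energy gap between the saddle point and the reactant, the quantity that enters a rate constant. Here you find a 37.9 kcal/mol barrier in free energy (harmonic, 1 atm) above the reactant at its lowest located minimum at ωB97M-V/def2-TZVP//B3LYP-D3(BJ)/def2-SVP in the gas phase. What if you treat the low modes differently? You get a 37.2 kcal/mol barrier in free energy (low modes after Grimme, 1 atm) above the reactant at its lowest located minimum at ωB97M-V/def2-TZVP//B3LYP-D3(BJ)/def2-SVP in the gas phase. And the standard state? Go back to the harmonic treatment, change the standard state, and you have a 37.9 kcal/mol barrier in free energy (harmonic, 1 M) above the reactant at its lowest located minimum at ωB97M-V/def2-TZVP//B3LYP-D3(BJ)/def2-SVP in the gas phase.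

Keep the geometries and change the level of theory. Side by side, the barrier in electronic energy above the reactant at its lowest located minimum in the gas phase, always with the saddle point and the minima on both sides as optimised at B3LYP-D3(BJ)/def2-SVP, comes to 36.2 kcal/mol at B3LYP-D3(BJ)/def2-SVP, 38.4 kcal/mol at M06-2X/6-311+G(d,p), 38.1 kcal/mol at M06-2X/6-31G(d), 35.3 kcal/mol at PBE0-D3(BJ)/def2-TZVP and 38.6 kcal/mol at ωB97M-V/def2-TZVP.

And a continuum medium around the molecule? Going from the gas phase to the SMD (solvation model based on density) continuum model of acetonitrile at B3LYP-D3(BJ)/def2-SVP, in electronic energy, raises the barrier, counted from the reactant at its lowest located minimum, by 2.0 kcal/mol. For the other medium, going from the gas phase to the SMD (solvation model based on density) continuum model of toluene at B3LYP-D3(BJ)/def2-SVP, in electronic energy, raises the barrier, counted from the reactant at its lowest located minimum, by 1.1 kcal/mol.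

Where does the step lead? The step has a reaction energy in electronic energy between the minima at the two ends of the path at B3LYP-D3(BJ)/def2-SVP in the gas phase that comes to 4.4 kcal/mol. It also has a reaction energy in electronic energy between the minima at the two ends of the path at ωB97M-V/def2-TZVP//B3LYP-D3(BJ)/def2-SVP in the gas phase that comes to 3.4 kcal/mol.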